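The forecaster had the structures in front of it, the list of bonds that change, and the level and medium of the calculation; it had no number from that calculation. The step is drawn as `Fc1c(-c2[c:2]([Cl:8])nc3n(ncn3)c2N[C@H](C)C(C)C)ccc(c1)C#N.c1[n-:4]ccc1>>C(c1ccc(-c2[c:2](nc3ncnn3c2N[C@H](C)C(C)C)-[n:4]2cccc2)c(c1)F)#N.[Cl-:8]`. The change drawn is an attack by an anionic nucleophile at an aromatic carbon that bears a halogen. In the substrate C2 is a ring carbon that bears Cl8 and has a ring nitrogen as a neighbour, and its other ring neighbour carries an aryl group with a cyano group and a fluorine. The pyrrolide carries its negative charge on N4. C2-N4 forms and C2-Cl8 breaks, which gives chloride and a product with the five-membered ring of the pyrrolide on C2.

The forecaster judged C2 to be strongly activated by the adjacent ring nitrogen and the fused triazole. It thought that the aryl group would add further inductive pull, and that the amino group would offset this slightly. The forecaster reasoned that pyrrolide should be a stronger base than chloride, so the step should be exothermic. It expected one transition state to control the step. The forecaster reasoned that a downhill step should have a somewhat early transition state. It expected C2-N4 to be partly formed there, and it expected C2-Cl8 to be stretched only modestly from its normal length. Some binding between the partners would have to be given up to reach the attack geometry. The forecaster concluded that the strong activation of the ring should offset this cost.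

Behind geometries and energies stands the neural network potential OrbMol v2. For all that comes below, counting starts at the partners' complex, in gas-phase electronic energy. The height of the step is the first question. The calculation returns a barrier of 2.6 kcal/mol; the blind guess of 9.0 kcal/mol for the barrier turned out 6.4 kcal/mol too high. The step as a whole carries a reaction energy of -50.6 kcal/mol between the minima at either end, with the products still together as one complex. The start is one located arrangement of the partners, in one conformer, which need not be the lowest.

The structure of the saddle point comes next. GFN2-xTB yielded both the charges and the Wiberg bond orders. The two changing bonds are described by a bond order of 0.27 for C2-N4 at the saddle point and a bond order of 0.94 for C2-Cl8. Between the two reactants, the pyrrolide has given up electron density at the transition state, and the substrate has taken up electron density at the transition state. The computed structure has C2-N4 of length 2.22 Å at the saddle; the guess of 1.97 Å for C2-N4 came out 0.25 Å too short. The same pair of atoms shows C2-N4 of length 1.41 Å at the path's end. The carbon-chlorine distance remains. The calculation gives C2-Cl8 measuring 1.73 Å at the path's reactant end. Beside that stands C2-Cl8 at 1.76 Å at the saddle point; the forecast of 1.92 Å for C2-Cl8 proved 0.16 Å too long. The potential imitates ωB97M-V in def2-TZVPD. To agree with DFT on similar steps, the energy of the saddle point was lowered by three tenths of a kcal/mol.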